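How high is the barrier of the step `CCOC(=O)[C:7](COC/[CH:8]=[CH:4]/[CH:3]=[CH2:5])=[CH2:9]>>CCOC(=O)[C@:7]12COC[C@H:8]1[CH:4]=[CH:3][CH2:5][CH2:9]2`, and what does that number mean? C7 carries the ester group and the methylene end C9, and it is joined through a methylene, an oxygen and a second methylene to C8. C8 stands at one end of the diene C8, C4, C3, C5, and C5 is a methylene end. The bonds C5-C9 and C8-C7 form. In the same step, C3-C4 rises to a double bond, and C5-C3, C4-C8 and C9-C7 each drop to a single bond. The product holds a six-membered carbocycle fused to a five-membered ring that contains the oxygen. As drawn, from left to right, this step is an intramolecular Diels-Alder reaction.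

The forecaster reasoned that the ester group would lower the empty orbital of the C9-C7 double bond and make the addition electronically favourable. The short tether and the quaternary centre being built at C7 should add energy at the transition state. For the reaction energy, the forecaster reasoned that turning two pi bonds into two new carbon-carbon single bonds would release energy. The new ring fusion, the lost conjugation of the ester and the quaternary centre at C7 should take some of that back.

Throughout, energies are given in electronic energy at ωB97M-V/def2-TZVP//B3LYP-D3(BJ)/def2-SVP in the gas phase, unless something else is named, and a barrier is counted from the reactant at its lowest located minimum. The calculation finds a 23.2 kcal/mol barrier in electronic energy above the reactant at its lowest located minimum at ωB97M-V/def2-TZVP//B3LYP-D3(BJ)/def2-SVP in the gas phase. The blind forecast of 24.0 kcal/mol for the barrier in electronic energy above the reactant at its lowest located minimum at ωB97M-V/def2-TZVP//B3LYP-D3(BJ)/def2-SVP in the gas phase came out 0.8 kcal/mol too high, which counts as a hit.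

Zero-point energy comes next, with a 24.2 kcal/mol barrier in electronic energy with zero-point energy above the reactant at its lowest located minimum at ωB97M-V/def2-TZVP//B3LYP-D3(BJ)/def2-SVP in the gas phase. The enthalpy step brings a 22.8 kcal/mol barrier in enthalpy above the reactant at its lowest located minimum at ωB97M-V/def2-TZVP//B3LYP-D3(BJ)/def2-SVP in the gas phase. The free energy of activation is the difference in Gibbs free energy between the transition state and the reactant, the quantity that enters the rate of the step. The harmonic treatment gives a 27.3 kcal/mol barrier in free energy (harmonic, 1 atm) above the reactant at its lowest located minimum at ωB97M-V/def2-TZVP//B3LYP-D3(BJ)/def2-SVP in the gas phase. With the low modes treated after Grimme, the calculation has a 26.3 kcal/mol barrier in free energy (low modes after Grimme, 1 atm) above the reactant at its lowest located minimum at ωB97M-V/def2-TZVP//B3LYP-D3(BJ)/def2-SVP in the gas phase. For the other standard state, the harmonic route shows a 27.3 kcal/mol barrier in free energy (harmonic, 1 M) above the reactant at its lowest located minimum at ωB97M-V/def2-TZVP//B3LYP-D3(BJ)/def2-SVP in the gas phase. Its low-mode partner shows a 26.3 kcal/mol barrier in free energy (low modes after Grimme, 1 M) above the reactant at its lowest located minimum at ωB97M-V/def2-TZVP//B3LYP-D3(BJ)/def2-SVP in the gas phase.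

The count may also start at the minimum at the reactant end of the path. That zero yields a 20.1 kcal/mol barrier in electronic energy above the minimum at the reactant end of the path at ωB97M-V/def2-TZVP//B3LYP-D3(BJ)/def2-SVP in the gas phase.

The step closes with a reaction energy in electronic energy between the minima at the two ends of the path at ωB97M-V/def2-TZVP//B3LYP-D3(BJ)/def2-SVP in the gas phase that comes to -42.2 kcal/mol. Beside it stands a reaction energy in electronic energy between the minima at the two ends of the path at B3LYP-D3(BJ)/def2-SVP in the gas phase that comes to -37.6 kcal/mol. Next comes a reaction energy in electronic energy between the separate, relaxed molecules of the two sides at ωB97M-V/def2-TZVP//B3LYP-D3(BJ)/def2-SVP in the gas phase that comes to -38.9 kcal/mol. The blind forecast of -36.0 kcal/mol for the reaction energy in electronic energy between the separate, relaxed molecules of the two sides at ωB97M-V/def2-TZVP//B3LYP-D3(BJ)/def2-SVP in the gas phase came out 2.9 kcal/mol too high.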